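The question is how high the barrier of the step `C[N:6]=[CH2:2].C[C:3](C)=[CH:1]O>>C[N:6]1[CH2:2][C:3](C)(C)[CH:1]1O` lies, how long the two forming bonds are at the transition state, and where on the path that transition state stands.

A forecaster saw the structures, the bonds that change, the level, the medium and the question; it saw no number of the calculation. The drawing itself gives this much. Partner A is `C[C:3](C)=[CH:1]O`, which bears C1 and C3, and partner B is `[CH2:2]=[N:6]C`, which bears C2 and N6. C3 carries two methyl groups, C1 carries the hydroxyl group, C2 is a methylene end and N6 carries a methyl group. C2-C3 and N6-C1 are the two new bonds, C3-C1 drops to a single bond and C2-N6 drops to a single bond. The product is a ring of four atoms: N6, C2, C3 and C1.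

The forecaster reasoned that a thermal union of two double bonds in one synchronous step would be orbitally disfavored. It argued that the polarity of the partners should let the system escape a synchronous geometry. The hydroxyl lone pair on partner A should push electron density onto C3, and the two methyl groups should add further donation. C2 should be the electrophilic end of partner B, with N6 ready to accept the charge. The forecaster pictured C2-C3 at the saddle point as a stretched partial bond and N6-C1 as still long. It thought that this uneven approach would lower the barrier compared with a symmetric crossing. It also expected a cost from unstabilized charge separation and from assembling a ring of four atoms out of two planar partners. The forecaster concluded that one bond would be partly made and the other would have hardly begun, which would place the transition state roughly central along the path.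

Now the calculation. Energies are given in electronic energy at ωB97M-V/def2-TZVP//B3LYP-D3(BJ)/def2-SVP in the gas phase, unless something else is named, and a barrier is counted from the separated molecules. The frontier orbitals are the place to start. For the first pairing the calculation places the HOMO of partner A at -5.8 eV at B3LYP-D3(BJ)/def2-SVP opposite the LUMO of partner B at -0.3 eV at B3LYP-D3(BJ)/def2-SVP. The second pairing has the HOMO of partner B at -6.9 eV at B3LYP-D3(BJ)/def2-SVP opposite the LUMO of partner A at 1.1 eV at B3LYP-D3(BJ)/def2-SVP. The gap from the HOMO of partner A to the LUMO of partner B at B3LYP-D3(BJ)/def2-SVP, 5.5 eV, is smaller than the gap from the HOMO of partner B to the LUMO of partner A at B3LYP-D3(BJ)/def2-SVP, 7.9 eV.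

The next question is what it costs to bring the two molecules to the saddle point. Each partner pays for taking its transition-state shape, and the electronic distortion energy of partner A at B3LYP-D3(BJ)/def2-SVP in the gas phase, 15.3 kcal/mol, and that of partner B, 15.9 kcal/mol, are about the same. The 15.3 kcal/mol of electronic energy to distort partner A, the 15.9 kcal/mol of electronic energy to distort partner B and the electronic interaction energy of 23.8 kcal/mol between them add up to the barrier of 55.0 kcal/mol in electronic energy above the separated molecules at B3LYP-D3(BJ)/def2-SVP in the gas phase. The climb that answers the question on the barrier comes out as a barrier of 57.3 kcal/mol in electronic energy above the separated molecules at ωB97M-V/def2-TZVP//B3LYP-D3(BJ)/def2-SVP in the gas phase. The blind forecast of 33.0 kcal/mol for the barrier in electronic energy above the separated molecules at ωB97M-V/def2-TZVP//B3LYP-D3(BJ)/def2-SVP in the gas phase was 24.3 kcal/mol too low.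

Turning to the structure of the saddle point, the optimised geometry has a C2-C3 distance of 1.94 Å at the transition state. The forecast of 2.10 Å for C2-C3 was 0.16 Å too long. The other new bond has an N6-C1 distance of 2.18 Å. The forecast of 2.60 Å for N6-C1 was 0.42 Å too long. For comparison, the product end of the path has a C2-C3 distance of 1.56 Å at the product end of the path and an N6-C1 distance of 1.46 Å.

How far have the bonds come at this point? The charges are IAO charges and the bond orders are of Wiberg's kind, in the IAO basis, at B3LYP-D3(BJ)/def2-SVP. The bond order of N6-C1 at the transition state, 0.24, is smaller than that of C2-C3, 0.47. The two bonds that were drawn double stand at a bond order of 1.15 for C3-C1 at the transition state and a bond order of 1.27 for C2-N6. C2-C3 has covered 48% of the way to its product bond order, and N6-C1 has covered 24% of the way to its product bond order. The two forming bonds have made 36% of their change in bond order on average. Charge also passes between the molecules: partner A has given up 0.32 e of charge at the transition state, and partner B has taken up 0.32 e of charge at the transition state. Along the path the bonds change in one stage. As for the position of the saddle point on that path, the blind forecast that the transition state would be central does not hold: the saddle point is early.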